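Start with what the forecaster had in front of it: the drawn structures, the list of bonds that change, and the question. It had no energy, no length and no bond order. You can put yourself in the same seat. The reactant is `C/[C:5](O)=[C:2](/C)N[CH:8]=O` and the product is `C[CH:5](O)[C:2]1(C)N[C:8]1=O`. In the reactant C8 is the formyl carbon, bonded to H8, to an oxygen and to the nitrogen. The nitrogen sits on C2, and C2 is drawn with a double bond to C5, which bears the hydroxyl group and a methyl group. What must happen? C8-H8 breaks, C5-H8 forms, C2-C8 forms. The product then holds a ring of three atoms made of C2, the nitrogen and C8.

How did the forecast get from there to its guesses? The forecaster reasoned that the small ring with its carbonyl carbon would make the product costly. It also expected the reactant to give up the conjugation of its double bond with the nitrogen and the amide. The forecaster thought that the hydroxyl and methyl groups should make C5 a reluctant receiver of the hydrogen. It reasoned that donation from the nitrogen should leave C8 a poor partner for C2. From all this the forecaster concluded that the step would cost energy and that the barrier would be very high. It therefore expected a transition state that looks like the product. There the bond from C8 to the hydrogen should be clearly stretched, and the new bond from C5 to the hydrogen should already be fairly short.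

Now to the calculation, and geometry comes before energy. At the saddle point the reacting atoms H8, C8, C2 and C5 form a ring of four atoms. Where is the hydrogen on its way? The optimised structure has a C8-H8 distance of 1.33 Å at the transition state, against a C8-H8 distance of 1.12 Å at the reactant end of the path. On this breaking bond, the blind forecast of 1.35 Å for C8-H8 at the transition state was 0.02 Å too long, which counts as a hit. At the receiving end you find a C5-H8 distance of 1.58 Å. The forecast of 1.45 Å for C5-H8 was 0.13 Å too short, which counts as a hit.

How far have the bonds come? A convention is needed for that: bond orders are Wiberg bond orders in the IAO basis and charges are IAO charges, at B3LYP-D3(BJ)/def2-SVP. Counted this way, C2-C8 stands at 75% of its change in bond order at the transition state, and C8-H8 stands at 43% of its change in bond order. For the remaining bond, C5-H8 stands at 34% of its change in bond order. Over all of them, the three forming and breaking bonds have made 51% of their change in bond order on average. As for where the saddle point lies, the blind forecast that the transition state would be late does not hold: this is a central transition state.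

What is left is the height. One more convention: barriers are counted from the minimum at the reactant end of the path; unless something else is named they are given in electronic energy, in the gas phase, at ωB97M-V/def2-TZVP//B3LYP-D3(BJ)/def2-SVP. The climb comes out as a barrier of 91.4 kcal/mol in electronic energy above the minimum at the reactant end of the path at ωB97M-V/def2-TZVP//B3LYP-D3(BJ)/def2-SVP in the gas phase. Set against that number, the blind forecast of 62.0 kcal/mol for the barrier in electronic energy above the minimum at the reactant end of the path at ωB97M-V/def2-TZVP//B3LYP-D3(BJ)/def2-SVP in the gas phase was 29.4 kcal/mol too low.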